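`C[C:9]1=[C:1](c2ccoc2)[O:8][C:7](=[O:2])[C:3]1=[O:5]`

The reactant has a five-membered ring. Around it run O8, C7, C3, C9 and C1. C7 carries the carbonyl oxygen O2 and sits between the ring oxygen O8 and C3, and C3 carries the carbonyl oxygen O5, so the two carbonyl carbons are neighbours. C9 bears a methyl group, C1 bears a furyl group, and these two carbons share the ring's double bond.

The step as drawn: `C[C:9]1=[C:1](c2ccoc2)[O:8][C:7](=[O:2])[C:3]1=[O:5]>>C[C:9]([C:1](c1ccoc1)=[O:8])=[C:3]=[O:5].[C-:7]#[O+:2]`.

As drawn, from left to right, this step is a loss of carbon monoxide from a furan-2,3-dione to an alpha-oxoketene.

O8-C7 and C7-C3 both break and C7-O2 rises to a triple bond, so C7 leaves with O2 as carbon monoxide. In the open chain, O8-C1 rises to a double bond, C9-C1 drops to a single bond and C3-C9 rises to a double bond, which gives the ketene.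

The forecaster reasoned that C7 was an electrophilic and weakly held carbon. It expected the adjacent carbonyls to destabilise the ring, and it argued that relief of this would drive the fragmentation. It expected the methyl and furyl groups to donate into the developing ketene and to stabilise the transition state. For the overall balance, the forecaster reasoned that the strong bond in carbon monoxide and the relief of dicarbonyl repulsion would be set against two lost sigma bonds and a high-energy ketene. It expected that balance to end on the uphill side in electronic terms.

Convention for everything below: the level is ωB97M-V/def2-TZVP//B3LYP-D3(BJ)/def2-SVP in the gas phase and the energies are given in electronic energy, unless something else is named; a barrier is counted from the reactant at its lowest located minimum.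

The saddle point comes out with a 33.8 kcal/mol barrier in electronic energy above the reactant at its lowest located minimum at ωB97M-V/def2-TZVP//B3LYP-D3(BJ)/def2-SVP in the gas phase.

The blind forecast of 33.0 kcal/mol for the barrier in electronic energy above the reactant at its lowest located minimum at ωB97M-V/def2-TZVP//B3LYP-D3(BJ)/def2-SVP in the gas phase lies 0.8 kcal/mol under the calculated value and counts as a hit.

Same geometries, other levels, side by side. On the geometries optimised at B3LYP-D3(BJ)/def2-SVP, the saddle point's and those of the minima on both sides, the barrier in electronic energy above the reactant at its lowest located minimum in the gas phase comes to 35.9 kcal/mol at B3LYP-D3(BJ)/def2-SVP, 35.1 kcal/mol at M06-2X/def2-TZVP, 36.5 kcal/mol at ωB97X-D/def2-TZVP and 33.8 kcal/mol at ωB97M-V/def2-TZVP.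

Next, the shifts against the level of the geometries. Set against B3LYP-D3(BJ)/def2-SVP, M06-2X/def2-TZVP//B3LYP-D3(BJ)/def2-SVP moves the barrier, counted from the reactant at its lowest located minimum, by 0.8 kcal/mol, which counts as about the same, both in electronic energy in the gas phase. Set against B3LYP-D3(BJ)/def2-SVP, ωB97X-D/def2-TZVP//B3LYP-D3(BJ)/def2-SVP moves the barrier, counted from the reactant at its lowest located minimum, by 0.7 kcal/mol, which counts as about the same, both in electronic energy in the gas phase.

Now to where the step leads. The path ends with a reaction energy in electronic energy between the minima at the two ends of the path at ωB97M-V/def2-TZVP//B3LYP-D3(BJ)/def2-SVP in the gas phase that comes to 18.2 kcal/mol. The geometry's own level gives a reaction energy in electronic energy between the minima at the two ends of the path at B3LYP-D3(BJ)/def2-SVP in the gas phase that comes to 25.7 kcal/mol. The calculation also has a reaction energy in electronic energy between the separate, relaxed molecules of the two sides at ωB97M-V/def2-TZVP//B3LYP-D3(BJ)/def2-SVP in the gas phase that comes to 18.0 kcal/mol.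

The blind forecast of 7.0 kcal/mol for the reaction energy in electronic energy between the separate, relaxed molecules of the two sides at ωB97M-V/def2-TZVP//B3LYP-D3(BJ)/def2-SVP in the gas phase lies 11.0 kcal/mol under the calculated value.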